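Bonds to make and break, straight off `C/[N:1]=[C:8](\C)[O:7][c:6]1ccc(OC(F)(F)F)cc1>>C[N:1]([C:8](C)=[O:7])[c:6]1ccc(OC(F)(F)F)cc1`: C6-N1 forms and C6-O7 breaks. The step drawn here, read from left to right, is a Chapman rearrangement.

The left-hand molecule is an aryl imidate. A methyl group sits on N1, N1 is double-bonded to C8, and C8 carries a second methyl group and O7. O7 is single-bonded to both C8 and C6. C6 is a carbon of a six-membered benzene ring, and the ring position para to C6 carries a trifluoromethoxy group. The oxygen of that group is a separate atom from O7 and has no part in the bond changes. The ring has no other substituent. N1 has no hydrogen on it, and no atom carries a formal charge on either side.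

Four bonds are involved, all among the atoms C6, O7, C8 and N1. C6-O7 breaks and C6-N1 forms, so the ring carbon exchanges its oxygen partner for a nitrogen partner. O7-C8 rises to a double bond. C8-N1 drops to a single bond. The right-hand molecule is a tertiary amide: N1 now bears the aryl ring, its methyl group and C8, and O7 is a carbonyl oxygen bound to C8 alone.

B3LYP-D3(BJ)/def2-SVP, gas phase, for energies, geometries and harmonic frequencies alike; in this class one molecule passes through the saddle point, and both barriers count from the reactant at its lowest located minimum. Added here is the change in zero-point energy, the energy that a molecule's vibrations keep even at absolute zero. The barrier goes from 39.7 kcal/mol in electronic energy to 38.2 kcal/mol with zero-point energy: by -1.5 kcal/mol. Over 127 counted reactions of the class: a median of -1.7 kcal/mol, -1.9 kcal/mol to -1.4 kcal/mol for four in five. A margin of 0.3 kcal/mol around the electronic barrier less 1.7 kcal/mol took in at least four in five of these reactions: keep it for a further reaction. Here: 38.0 kcal/mol with the median correction, 38.2 kcal/mol by the calculation: 0.2 kcal/mol apart, inside the margin.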